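Student: Which atoms take part in this step, and what does each bond do?

Tutor: Start with the groups on the reacting atoms in the drawing, `COC(OC)[C:2](=O)[O:1]/[CH:4]=[CH:6]\[CH:5]=[N:3]\C>>COC(OC)[C:2](=O)[N:3](C)/[CH:5]=[CH:6]\[CH:4]=[O:1]`. The step drawn here, read from left to right, is a 1,5-shift of an acyl group from oxygen to nitrogen. On the left, C2 is a carbonyl carbon bearing a dimethoxymethyl group, and it is bonded to O1. The molecule is an enol ester. From O1 a chain of three carbons runs on: C4, C6 and C5, each with one hydrogen, with a double bond between C4 and C6. C5 is doubly bonded to N3, an imine nitrogen carrying a methyl group. On the right, the product is an amide: C2 stands on N3, beside the methyl group, and the far end of the chain, C4, is an aldehyde carbon with O1 as its carbonyl oxygen. The N3-C2 bond forms and the O1-C2 bond breaks. C4-O1 rises to a double bond, and C5-C6 rises to a double bond. N3-C5 drops to a single bond, and C6-C4 drops to a single bond. Nothing was optimised in a solvent model: the gas-phase geometries are kept, and the energy in such a model is computed on them as they are; a barrier is counted from the reactant at its lowest located minimum; barriers are told in electronic energy, at B3LYP-D3(BJ)/def2-SVP. The barrier of this step is 7.7 kcal/mol in the gas phase, 5.3 kcal/mol in a conductor-like polarizable continuum model of acetonitrile: the change of medium shifts the barrier by -2.4 kcal/mol. With 155 steps of this class counted, the same change of medium shifts the barrier by -1.8 kcal/mol in the median, and by -2.9 kcal/mol to -0.5 kcal/mol in eight of ten; this step belongs to those counted and lies within that span. Turning to a further step of this class, to get the barrier in the conductor-like model of acetonitrile, take 1.8 kcal/mol off the one in the gas phase; the margin on that is 1.3 kcal/mol, the farthest that the span runs from its median; the margin speaks of the shift alone and leaves open whether the continuum model is right; more than half of the median shift is margin here (1.3 kcal/mol of 1.8 kcal/mol): the direction carries to a further step, the size much less so. This step's barrier by the rule is 7.7 kcal/mol less 1.8 kcal/mol, which is 5.9 kcal/mol; the barrier computed in the conductor-like model of acetonitrile is 5.3 kcal/mol, so that 0.6 kcal/mol lies between the two, inside the margin; with nothing taken off the gap would be 2.4 kcal/mol.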